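Student: Take `C[C:8]#[C:1]C.c1cc(O[BH:4]Oc2ccoc2)co1>>C/[C:8](=[CH:1]\C)[B:4](Oc1ccoc1)Oc1ccoc1`: which bonds change, how high is the barrier, and what margin do I allow on a next step of this kind?

Tutor: Three bonds have to be made or broken: C8-B4 forms, C1-H4 forms and B4-H4 breaks. The step drawn here, read from left to right, is a hydroboration of an alkyne by a free monomeric borane, boron and hydrogen adding to one side over four centres. Let us read the two molecules in turn. The alkyne `C[C:8]#[C:1]C` is a chain of four carbon atoms with the triple bond C8-C1 at its middle, and each of C8 and C1 bears one methyl group. Its two ends are alike as drawn, and only the labels tell C8 from C1. The borane `[BH:4](Oc1ccoc1)Oc1ccoc1` has B4 at its centre with three neighbours: H4 and two oxygen atoms. Each of these oxygen atoms is bound to a five-membered furan ring, at a ring carbon that is not adjacent to the ring oxygen. In the product `C/[CH:1]=[C:8](\C)[B:4](Oc1ccoc1)Oc1ccoc1`, C8-C1 is a double bond. C8 bears B4 and its methyl group, while C1 bears the former H4 and its methyl group. As drawn, B4 and H4 stand on one side of that double bond and the two methyl groups on the other. B4 again has three neighbours, now C8 and the two oxygen atoms.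

Barriers from the separated molecules, in electronic energy, in the gas phase, on geometries optimised at B3LYP-D3(BJ)/def2-SVP. From M06-2X/def2-TZVP to ωB97M-V/def2-TZVP this step's barrier goes from 22.8 kcal/mol to 20.9 kcal/mol: by -1.9 kcal/mol. Among the 67 steps of its class computed alike the median move is -0.5 kcal/mol; between -1.3 kcal/mol and -0.2 kcal/mol lie eight of ten: this step lies under the lower end of that span. The class's median move is small, -0.5 kcal/mol, so it is the allowance that counts; the barrier at ωB97M-V/def2-TZVP of a next step computed alike is estimated by its barrier at M06-2X/def2-TZVP with the class's median added, give or take 0.8 kcal/mol: it held in eight of ten or more of these steps. Taken as it is, this step's barrier at M06-2X/def2-TZVP misses the one at ωB97M-V/def2-TZVP by 1.9 kcal/mol; once the median is added the distance is 1.4 kcal/mol (the sum: 22.3 kcal/mol): outside the allowance. The 67 steps counted include this step.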